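A: Start with the drawing, `[H]/N=C(\C)[N:8](N)[CH:6](C)[NH2:5]`. C6 carries a methyl group, the hydrogen H6 and the amino nitrogen N5. Its fourth neighbour is N8, which also bears an amino group and the carbon of the imine unit.

B: And the products?

A: Ammonia, `[NH3:5]`, and the fragment `[H]/N=C(C)/[N+:8](N)=[C-:6]/C`, drawn with a formal negative charge on C6 and a formal positive charge on N8. N5-H6 forms. C6-H6 breaks, and C6-N5 breaks. The three reacting atoms C6, N5 and H6 make a ring of three in the transition state.

B: So the hydrogen goes from the carbon to the nitrogen that is leaving. What would one say from the structures alone?

A: A forecaster who saw only the structures reasoned that the lone pair on N8 could push toward C6 as the amino group departs. It reasoned that stretching of C6-N5 should therefore be the opening motion. The forecaster thought that H6 would not be acidic enough to go first, so the hydrogen shift should come second. From this the forecaster pictured a leaving-group stage and then a hydrogen-transfer stage over one transition state.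

B: And the height and the position of the top?

A: The forecaster argued that nothing in the remaining fragment could take up the negative charge, so the products should lie high and the transition state should be late. It expected a tight ring and an unfavourable product to cost much energy, with some relief expected from the lone pair on N8.

B: Then walk the path. Conventions, please.

A: On the energies, what follows is electronic energy at B3LYP-D3(BJ)/def2-SVP in the gas phase wherever nothing else is named, with each barrier counted from the minimum at the reactant end of the path. On the bonding measures, the charges are IAO charges and the bond orders are of Wiberg's kind, in the IAO basis.

B: Where do the three atoms stand near the start of the stretch?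

A: Look at the distance from N5 to H6 and at the bond from C6 to N5: 4% into the stretch of the path in which the bonds change, the electronic energy at B3LYP-D3(BJ)/def2-SVP in the gas phase stands at 33.1 kcal/mol above the minimum at the reactant end of the path; N5-H6 is 2.37 Å long (bond order 0.00), C6-H6 is 1.09 Å long (0.94), C6-N5 is 1.98 Å long (0.78).

B: Next I want the top. How high is it?

A: The calculation gives a barrier of 68.9 kcal/mol in electronic energy above the minimum at the reactant end of the path at B3LYP-D3(BJ)/def2-SVP in the gas phase. A single point on the same geometry gives a barrier of 73.8 kcal/mol in electronic energy above the minimum at the reactant end of the path at ωB97M-V/def2-TZVP//B3LYP-D3(BJ)/def2-SVP in the gas phase.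

B: Against the forecast value?

A: On the height: the blind forecast of 55.0 kcal/mol for the barrier in electronic energy above the minimum at the reactant end of the path at B3LYP-D3(BJ)/def2-SVP in the gas phase came out 13.9 kcal/mol too low.

B: Where on the stretch does the top sit?

A: In the calculation, the transition state comes at 38% of the stretch of the path in which the bonds change. On the position: the blind forecast that the transition state would be late does not hold: judged by how far the bond changes have come, the transition state is early.

B: How do the three bonds compare at that point?

A: There, at the transition state, C6-N5 is further along than N5-H6, and at the transition state, C6-H6 and N5-H6 are about equally far along.

B: Does that fix a sequence along the whole path?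

A: On the sequence: the blind forecast that C6-N5 would change before N5-H6 along the path has the numbers leaning in its favour: they put C6-N5 ahead, though not by enough on every measure for a firm call.

B: And the number of stages?

A: On the shape of the path: the forecast that the path would run in two stages does not hold: the path has a single stage.

B: Then finish at the far end. What is there to look at?

A: The ammonia with its new N-H bond, and its distance from C6: 98% into the stretch of the path in which the bonds change, the electronic energy at B3LYP-D3(BJ)/def2-SVP in the gas phase stands at 47.4 kcal/mol above the minimum at the reactant end of the path; N5-H6 is 1.03 Å long (bond order 0.88), C6-H6 is 2.11 Å long (0.06), C6-N5 is 2.83 Å long (0.04).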